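Start with the groups on and next to the reacting atoms, in the reaction as drawn: `COC(=O)[C:6](C)=[N+:9]=[N-:3].COC[N:2]=[CH2:1]>>COC[N:2]1[N:3]=[N:9][C@:6](C)(C(=O)OC)[CH2:1]1`. As drawn, from left to right, this step is a 1,3-dipolar cycloaddition of a diazo compound to an imine.

What does the diazo compound carry? Its carbon, C6, holds a methyl group and a methyl ester, whose carbonyl carbon is bonded straight to C6, and it has no hydrogen. From C6 the chain runs on to N9 and ends at N3: C6 is double-bonded to N9, and N9 is double-bonded to N3, with a formal plus charge on N9 and a formal minus charge on N3. And the imine? Its carbon, C1, is a methylene end with two hydrogens and N2 as its one other neighbour. Its nitrogen, N2, carries a methoxymethyl group, and a double bond joins C1 and N2.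

Which atom pairs with which? You can read that from the labels: C6 pairs with C1, and N3 pairs with N2. Two bonds form, then: C6-C1 forms between the two carbons, and N3-N2 forms between the two nitrogens. C6-N9 drops to a single bond, and C1-N2 drops to a single bond. Between N9 and N3 you see a double bond on both sides of the arrow.

What is new in the product? A five-membered ring, closed by the two new bonds, with no formal charge on any atom. C6 now bears four different groups and is drawn with one configuration: the methyl group, the ester, N9 and C1. N2 bears the methoxymethyl group, C1 and N3.

The geometries come from B3LYP-D3(BJ)/def2-SVP; the barriers, electronic energies in the gas phase, count from the separated molecules. At B3LYP/def2-SVP this step's barrier is 24.6 kcal/mol, at B3LYP-D3(BJ)/def2-SVP 16.4 kcal/mol: a move by -8.2 kcal/mol. The class's own record, 46 steps computed alike: a median move of -8.5 kcal/mol, eight of ten from -10.2 kcal/mol to -6.5 kcal/mol: this step lies inside that span. For a next step of this class computed alike: add the class's median to the barrier at B3LYP/def2-SVP and allow for 2.0 kcal/mol: in eight of ten or more of these steps the sum lay that near the barrier at B3LYP-D3(BJ)/def2-SVP. This step's own sum, 16.1 kcal/mol, misses its barrier at B3LYP-D3(BJ)/def2-SVP by 0.3 kcal/mol: within the allowance; with nothing added the two barriers lie 8.2 kcal/mol apart; this step is one of the 46 steps counted.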